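Which bonds have to break and which have to form in `CC(C)(C)OC(=O)[C@H]1C[C@@H:4]2[CH:1]=[N:2][C@H:8]1[N:6]=[N:5]2>>CC(C)(C)OC(=O)[C@H]1C[CH:4]=[CH:1][N:2]=[CH:8]1.[N:5]#[N:6]`, and what does the calculation say about this step?

Two bonds have to break, C4-N5 and N6-C8. As drawn, from left to right, this step is a retro-Diels-Alder loss of dinitrogen from the bicyclic adduct of an azine and an alkene.

Take the left side. The reactant has two bridgehead carbons, C4 and C8, joined by three bridges of two atoms each. One bridge is C1 and N2, with a double bond between them. The second is N5 and N6, also doubly bonded. The third is a pair of carbons: a methylene on C4, and on C8 a ring carbon that carries the tert-butyl ester group. C4 bears one hydrogen and is bonded to C1, N5 and the methylene. C8 bears one hydrogen and is bonded to N2, N6 and the ester-bearing carbon. Both are stereocentres as drawn.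

The right side holds two molecules. One is dinitrogen, made of N5 and N6. The other is a six-membered ring of one nitrogen, N2, and five carbons, with the ester group on its ring carbon. The product side holds no bond between atoms that were apart on the reactant side; what is new there is the placing of the multiple bonds. C4-C1 is drawn single on the left and double on the right. N2-C1 is drawn double on the left and single on the right. C8-N2 is drawn single on the left and double on the right, which gives the chain C4, C1, N2, C8 alternating double, single, double. N5-N6 is drawn double on the left and triple on the right.

The energies are electronic, in the gas phase; a reaction energy is the difference between the separate, relaxed molecules of the two sides; both levels are run on one set of geometries, from B3LYP-D3(BJ)/def2-SVP. At B3LYP/def2-SVP this step's reaction energy is -34.8 kcal/mol; at B3LYP-D3(BJ)/def2-SVP it is -29.8 kcal/mol; the shift is +5.0 kcal/mol. In this class, with 538 steps counted, the median shift is +5.4 kcal/mol and eight of ten fall between +4.8 kcal/mol and +5.9 kcal/mol; among those counted, this step lies inside that span. Given a further step of the class, its reaction energy at B3LYP/def2-SVP plus 5.4 kcal/mol stands for the one at B3LYP-D3(BJ)/def2-SVP, with a margin of 0.6 kcal/mol, as far as that span reaches from the median; it is the shift's spread that the margin measures: how near either level comes to the true value is another matter. Applied to this step, the rule turns -34.8 kcal/mol into -29.4 kcal/mol (plus 5.4 kcal/mol); at B3LYP-D3(BJ)/def2-SVP the calculation gives -29.8 kcal/mol; 0.4 kcal/mol apart, inside the margin.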